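`O=[C:1]1[CH2:6][C@H:7](c2ccc(C(F)(F)F)cc2)[CH2:4]1`

You ask: when several numbers are quoted for one step, which of them is "the barrier"?

Let us begin with the molecule. The reactant holds a ring of four atoms, one of which is a carbonyl carbon. C1 carries the carbonyl oxygen. The methylene carbons C6 and C4 sit next to it, and both are bonded to C7, which bears a hydrogen and a phenyl ring with a trifluoromethyl group in the para position. The step as drawn is `O=[C:1]1[CH2:6][C@H:7](c2ccc(C(F)(F)F)cc2)[CH2:4]1>>O=[C:1]=[CH2:6].FC(F)(F)c1ccc([CH:7]=[CH2:4])cc1`. Reading the labels from left to right, C6-C7 breaks and C4-C1 breaks, while C6-C1 rises to a double bond and C7-C4 rises to a double bond. As drawn, from left to right, this step is a [2+2] cycloreversion of a cyclobutanone to a ketene and an alkene.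

Two questions are open now. How high is the saddle point of this step? And what becomes of that height as we pass from one kind of energy to another?

For a common footing, energies are given in electronic energy at ωB97M-V/def2-TZVP//B3LYP-D3(BJ)/def2-SVP in the gas phase, unless something else is named, and a barrier is counted from the reactant at its lowest located minimum. On that footing the calculation places the saddle point at a 49.8 kcal/mol barrier in electronic energy above the reactant at its lowest located minimum at ωB97M-V/def2-TZVP//B3LYP-D3(BJ)/def2-SVP in the gas phase.

Now we walk through the kinds of energy, one at a time. Vibrations enter through the zero-point energy, and the step then has a 47.8 kcal/mol barrier in electronic energy with zero-point energy above the reactant at its lowest located minimum at ωB97M-V/def2-TZVP//B3LYP-D3(BJ)/def2-SVP in the gas phase. The shift can also be read on its own: going from electronic energy to electronic energy with zero-point energy at B3LYP-D3(BJ)/def2-SVP in the gas phase lowers the barrier, counted from the reactant at its lowest located minimum, by 2.0 kcal/mol.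

The next kind is enthalpy. The enthalpy of activation is the heat content of the saddle point minus that of the reactant, with thermal motion included on both sides. For this step the calculation arrives at a 47.9 kcal/mol barrier in enthalpy above the reactant at its lowest located minimum at ωB97M-V/def2-TZVP//B3LYP-D3(BJ)/def2-SVP in the gas phase.

Free energy comes next, and here two further choices appear: the treatment of the low modes and the standard state. The harmonic treatment yields a 48.3 kcal/mol barrier in free energy (harmonic, 1 atm) above the reactant at its lowest located minimum at ωB97M-V/def2-TZVP//B3LYP-D3(BJ)/def2-SVP in the gas phase. Changing the standard state brings us to a 48.3 kcal/mol barrier in free energy (harmonic, 1 M) above the reactant at its lowest located minimum at ωB97M-V/def2-TZVP//B3LYP-D3(BJ)/def2-SVP in the gas phase. With the low modes treated after Grimme, the step has a 47.9 kcal/mol barrier in free energy (low modes after Grimme, 1 atm) above the reactant at its lowest located minimum at ωB97M-V/def2-TZVP//B3LYP-D3(BJ)/def2-SVP in the gas phase. The other standard state then gives a 47.9 kcal/mol barrier in free energy (low modes after Grimme, 1 M) above the reactant at its lowest located minimum at ωB97M-V/def2-TZVP//B3LYP-D3(BJ)/def2-SVP in the gas phase.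

All of these belong to one saddle point, and each is correct for its own kind of energy. When you quote one, say which kind it is.

That leaves the question of where the step leads. The path has a reaction energy of 17.7 kcal/mol in electronic energy between the minima at the two ends of the path at B3LYP-D3(BJ)/def2-SVP in the gas phase. It also has a reaction energy of 20.5 kcal/mol in electronic energy between the minima at the two ends of the path at ωB97M-V/def2-TZVP//B3LYP-D3(BJ)/def2-SVP in the gas phase.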